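Study notes, for later me. The first reaction as drawn: `C[C:10](O)=[O:7].C[CH2:3][CH3:6]>>C[CH:3]=[CH2:6].C[CH:10](O)[OH:7]`. Labelled atoms, one at a time. C10 is the carboxyl carbon of acetic acid, bonded to a methyl group, a hydroxyl group and O7. O7 is the carbonyl oxygen of the acid, doubly bonded to C10. C3 is the central carbon of propane; it carries the unlabelled methyl group, H3, one unnamed hydrogen and C6. C6 is the other carbon in play, an end carbon of propane: a methyl carbon with H6 and two unnamed hydrogens. H3 is a hydrogen on C3 and H6 a hydrogen on C6, on neighbouring carbons.

The second reaction as drawn: `C#[C:5][C:13](C)=O.C=[CH:14][NH2:2]>>C[C:13](=O)[NH2:2].C#[C:5][CH:14]=C`. Same drill. C13 is the carbonyl carbon of a ketone, bonded to a methyl group, the carbonyl oxygen and C5. C5 is the inner carbon of a terminal alkyne, triply bonded to a carbon that bears one hydrogen and singly bonded to C13. C14 is the inner vinyl carbon of vinylamine, doubly bonded to an unlabelled methylene end, with one hydrogen and N2 on it. N2 is the amine nitrogen, with two hydrogens. So the left side holds a methyl ketone with an ethynyl group on its carbonyl carbon, next to an amine on a vinyl group.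

Back to acetic acid and propane. Two bonds form, C10-H6 and O7-H3. Two bonds break, H6-C6 and H3-C3. C3-C6 rises to a double bond, and C10-O7 drops to a single bond. H3 goes from C3 to O7, and H6 goes from C6 to C10. In the transition state the reacting atoms make up a ring of six atoms: C10, O7, H3, C3, C6, H6. Propane has handed over two hydrogens from neighbouring carbons, and the result is propene, with a double bond between C3 and C6 and the methyl group still on C3. The acid has taken them up across its carbonyl group. C10 now carries the methyl group, the old hydroxyl group, a new hydroxyl group built on O7, and the former H6, all four as single bonds. The product is a diol with both hydroxyl groups on one carbon, and the carbonyl group of the left side is gone.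

Ketone and vinylamine next. Two bonds form, C5-C14 and C13-N2. Two bonds break, C13-C5 and N2-C14. In the transition state the reacting atoms make up a ring of four atoms: C5, C13, N2, C14. The ethynyl group goes from C13 to C14, and the amino group goes from C14 to C13: the two groups change places. At the end C13 bears the methyl group, the carbonyl oxygen and N2, and the molecule is acetamide. C14 bears C5, its own hydrogen and the methylene end, and the molecule is vinylacetylene, a double bond joined to a triple bond. The carbonyl group, the triple bond and the vinyl double bond all come through with the orders they had on the left.

Where the two drawings are alike: two molecules on the left, two on the right, two bonds forming and two breaking in each, and a carbonyl carbon among the reacting atoms of each. Where they part: in the first reaction all four bonds that form or break end at a hydrogen, while in the second all four join heavy atoms and every hydrogen stays on the atom that brought it. The first reaction changes two drawn bond orders as well, one between carbons and one between carbon and oxygen; the second changes none. One partner in the first reaction is a plain alkane with no functional group at all, while both partners in the second bear functional groups. The rings of reacting atoms differ too, six atoms against four.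

Side by side, one or more of the bonds that form or break in the first reaction end at a hydrogen atom, in the second reaction none does; both start from two molecules and end as two; the two are paired because their electronic barriers lie within 5.0 kcal/mol, their heavy atoms within three, they share no molecule and are not of one class.

Count the bonds to hydrogen off the left-hand sides: eight on propane and four on acetic acid in the first reaction, four on the ketone and five on vinylamine in the second. The right-hand sides read six on propene and six on the diol, then five on acetamide and four on vinylacetylene.

All barriers here stand at ωB97M-V/def2-TZVP on geometries from B3LYP-D3(BJ)/def2-SVP in the gas phase; each barrier is counted from the separated molecules. A frequency calculation at B3LYP-D3(BJ)/def2-SVP gives the zero-point and thermal terms; the temperature is 298.15 K.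

The first reaction's barrier in kcal/mol: electronic energy 67.8; with zero-point energy 64.1; enthalpy 63.4; free energy (harmonic, 1 atm) 76.0; free energy (low modes after Grimme, 1 M) 74.2.

For the second reaction, in kcal/mol: 69.7 in electronic energy, 70.8 with zero-point energy, 69.8 as an enthalpy, 83.4 as a free energy (harmonic, 1 atm), 81.6 as a free energy (low modes after Grimme, 1 M).

Each left-hand side shows two separate molecules, acetic acid with propane and the ketone with vinylamine. Moving the standard state from 1 atm to 1 M lowers both free-energy barriers by 1.9 kcal/mol at 298.15 K (RT ln 24.46): in each reaction two molecules become one saddle point. The low modes' treatment after Grimme moves the first reaction's barrier by +0.1 and the second's by +0.1 kcal/mol in the last step, apart from the standard state.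

In electronic energy the second reaction's barrier is the higher by 1.9 kcal/mol, in free energy (low modes after Grimme, 1 M) by 7.4 kcal/mol: the gap has grown by 5.5 kcal/mol. Step by step, the first reaction's barrier less the second's changes by -4.8 with zero-point energy, by +0.3 on the way to enthalpy, by -1.0 on the way to free energy and by 0.0 kcal/mol in the last step: together -5.5 kcal/mol, from -1.9 kcal/mol in electronic energy to -7.4 kcal/mol in free energy (low modes after Grimme, 1 M); a plus raises the first reaction's barrier against the second's. No other step moves the gap as far as zero-point energy does; that step leads in 81 of every 100 pairs of this kind (a hydrogen at the changing bonds in one reaction alone; both from two molecules to two) drawn as this one is, computed alike, in which one step leads at all. With zero-point energy the first reaction's barrier changes by -3.7 and the second reaction's by +1.1 kcal/mol: the lower step, by 4.8 kcal/mol, is the first reaction's.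

H6-C6 sits on the terminal methyl group of propane, next to the central carbon C3. Counted in the calculation, above 2,500 cm-1 the first reaction has twelve modes in the two separate molecules and ten at the saddle point, the second nine and nine; in both the first count equals the number of bonds to hydrogen atoms; in the first reaction two bonds to hydrogen break, H6-C6 and H3-C3, and two such modes are missing at the saddle point; in the second reaction none breaks and none is missing. For propane with acetic acid beside the ketone with vinylamine, the first reaction's zero-point step has -8.6 from the modes above 2,500 cm-1 and +4.9 kcal/mol from all other modes together, the second's -0.5 and +1.6 kcal/mol: the part of the modes above 2,500 cm-1 is the lower in the first reaction, by 8.1 kcal/mol.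

Across the pair as drawn, two hydrogens travel in the first reaction and heavy atoms alone change partners in the second: the zero-point step is the lower where a hydrogen is among the atoms whose bonds form or break, as in 88 of 100 pairs of this kind; here every pair of the kind is counted, whichever step leads, and only the two zero-point steps are compared. The modes above 2,500 cm-1 are the stretches of the bonds to hydrogen; in the first reaction the two bonds to hydrogen that break have no such stretch at the saddle point, and these stretches' zero-point energy comes off the barrier; of the 8.1 kcal/mol that the modes above 2,500 cm-1 put between the two zero-point steps, all other modes together take back 3.3 kcal/mol.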